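`N#C[C:6]#[N+:4][O-:9].CN(C)/[CH:7]=[CH:2]/C#N`

Let us put the bonds on the board. Two bonds have to be made: C6-C7 forms, and O9-C2 forms. No bond is broken outright. The drawn structures show what pays for the two new links: C6-N4 is a triple bond in the starting material and a double bond in the product, and C7-C2 drops to a single bond.

Now the two molecules. One partner is `N#C[C:6]#[N+:4][O-:9]`. Here C6 carries a cyano group and is joined to N4, which bears the formal positive charge, and N4 is joined to O9, which bears the formal negative charge. So the three atoms C6, N4 and O9 lie in a row, and the two ends of that row are the atoms that make the new bonds. The other partner is `CN(C)/[CH:7]=[CH:2]/C#N`. Here C7 carries the dimethylamino group and C2 carries a cyano group, on opposite sides of the double bond as drawn. The product is `CN(C)[C@@H:7]1[C:6](C#N)=[N:4][O:9][C@H:2]1C#N`, a ring of five atoms as drawn, in which C7 still holds its dimethylamino group and C2 its cyano group. We note which end meets which: the carbon end C6 goes to the carbon with the amino group, and the oxygen end O9 goes to the carbon with the cyano group.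

What do we want to know? How high is the barrier? Where on the path does the transition state lie? And how do the two forming bonds stand at the two ends of the stretch in which the bonds change?

Two conventions go on the board. For the bonding, by bond order is meant the Wiberg bond order in the IAO basis, by charge the IAO charge. For the energies, barriers are counted from the complex of the two partners; unless something else is named they are given in electronic energy, in the gas phase, at B3LYP-D3(BJ)/def2-SVP.

We start at the reactant end and look at the two gaps that have to close, from C6 across to C7 and from O9 across to C2. In the calculation, at 4% of the stretch of the path in which the bonds change the electronic energy at B3LYP-D3(BJ)/def2-SVP in the gas phase is 14.3 kcal/mol above the complex of the two partners, with C6-C7 at 2.52 Å (bond order 0.07), O9-C2 at 2.51 Å (0.05).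

Next we look for the top. The reacting atoms there form a ring of five atoms, namely C6, N4, O9, C2 and C7. As for the place of the top, the transition state comes at 39% of the stretch of the path in which the bonds change. By the computed bond orders, judged by how far the bond changes have come, the transition state is early. The height is our next question, and the path itself has a barrier in electronic energy above the complex of the two partners at B3LYP-D3(BJ)/def2-SVP in the gas phase that comes to 22.0 kcal/mol. On the same geometries, the second treatment of the energy yields a barrier in electronic energy above the complex of the two partners at ωB97M-V/def2-TZVP//B3LYP-D3(BJ)/def2-SVP in the gas phase that comes to 24.4 kcal/mol.

Does anything interrupt the way across? For the profile as a whole, the path has a single stage.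

Each new bond also has a midpoint we can mark. For the carbon-carbon link, C6-C7 reaches half of its change at 49% of the stretch of the path in which the bonds change. For the link to oxygen, O9-C2 reaches half of its change at 56% of that stretch.

What is left is the product end. We look again at the same two contacts, now as ring bonds, and at where the energy stands relative to our zero. Close to the end, at 97% of the stretch of the path in which the bonds change the electronic energy at B3LYP-D3(BJ)/def2-SVP in the gas phase is 8.6 kcal/mol below the complex of the two partners, with C6-C7 at 1.59 Å (bond order 0.89), O9-C2 at 1.60 Å (0.83).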